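Which bonds change when this ring with a phenoxy group reacts, and how high is the barrier?

Good question; let us take it from the drawing. The reaction is `c1ccc(O[C:4]2=[CH:3][CH2:7][N:6]=[N:9][CH2:1]2)cc1>>c1ccc(O[C:4]([CH:3]=[CH2:7])=[CH2:1])cc1.[N:9]#[N:6]`.

Begin on the left, with the one ring that matters, which has six atoms: C4, C3, C7, N6, N9 and C1, in that order. The phenoxy group stands on C4 through its oxygen, and it is the one substituent on this ring. C4 is doubly bonded to C3, which carries a single hydrogen. On its other side, C4 is singly bonded to C1, a methylene carbon. C3 is singly bonded to C7, a second methylene carbon. Each methylene carbon holds one ring nitrogen: C1 is bonded to N9, C7 is bonded to N6, and a double bond joins N6 and N9. C1 sits one bond from the carbon with the phenoxy group, and C7 sits two bonds from it, so the two methylene carbons differ as drawn.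

Now look to the right of the arrow, where two molecules stand: `[CH2:7]=[CH:3][C:4](=[CH2:1])Oc1ccccc1` and `[N:9]#[N:6]`. N6 and N9 have left as a molecule of nitrogen, with a triple bond between them. For that, C1-N9 breaks and C7-N6 breaks. No new connection between atoms forms in this step, and the ring opens into two fragments. The four carbons remain linked as a chain, C1, C4, C3, C7, and the phenoxy group remains on C4. Along that chain, C1-C4 rises to a double bond, C3-C7 rises to a double bond, and C4-C3 drops to a single bond. One saddle point separates the ring from the two products, and that is the place to ask about height.

Each number in a solvent rests on single points at the gas-phase geometries, in electronic energy at B3LYP-D3(BJ)/def2-SVP, and is set against the gas phase; the barrier is counted from the minimum at the reactant end of the path; up to 0.5 kcal/mol counts as about the same.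

The calculation finds a barrier of 9.7 kcal/mol in the gas phase.

In the conductor-like model acetonitrile raises the barrier by 1.9 kcal/mol and toluene raises it by 1.1 kcal/mol.

In SMD acetonitrile raises the barrier by 2.6 kcal/mol and toluene raises it by 1.5 kcal/mol.

For acetonitrile SMD leaves the barrier 0.7 kcal/mol above the conductor-like model's, the larger of the two gaps between the models.

The phenoxy oxygen stays bonded to C4 on both sides of the arrow.

By charge is meant the IAO charge.

The labelled atoms are the atoms of the ring as drawn, the carbons C1, C3, C4 and C7 and the nitrogens N6 and N9, and at them C1-N9 and C7-N6 break, C1-C4 and C3-C7 rise to double bonds, C4-C3 drops to a single bond, and N6-N9, double in the ring, is triple in the nitrogen molecule.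

Signs aside, the labelled atoms bear about as much charge at the transition state as at the reactant end of the path.

Take 100 steps computed alike whose labelled atoms bear about as much charge, signs aside, at the transition state: acetonitrile in the conductor-like model lowers the barrier in 51 of them, leaves it about the same in 33 and raises it in 16; this step is among the 16 with the higher barrier; in SMD acetonitrile raises this step's barrier.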